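I take the drawing as it stands: `CC(=O)Oc1cccc([C:1]#[N+:3][S-:8])c1.CO[CH:2]=[CH2:4]>>CO[C@H:2]1[S:8][N:3]=[C:1](c2cccc(OC(C)=O)c2)[CH2:4]1`. Two bonds have to form, C1-C4 and S8-C2. Nothing has to break outright. C4-C2 drops to a single bond. C1-N3 is drawn triple on the left and double on the right.

Now I check the ends. C1 carries the aryl ring with its ester group. N3 links C1 to S8. N3 has a formal plus charge and S8 a formal minus charge. In the other molecule, C2 carries the methoxy group and C4 is the methylene end. So C1 pairs with C4, and S8 pairs with C2. I count the product ring: C2, S8, N3, C1, C4. That makes five atoms, three from the left molecule and two from the right. The methoxy group stays on C2, which is now bonded to S8. As drawn, from left to right, this step is a 1,3-dipolar cycloaddition of a nitrile sulfide to an alkene.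

The drawing tells me which atoms meet. It gives me no height. For that I need a saddle point. The saddle point and the minima on both sides were optimised at B3LYP-D3(BJ)/def2-SVP. Every other level here is a single point on those same geometries. So I have two questions. Which way does each change of level shift the barrier, and by how much? And how high is the barrier at each level?

I fix the convention before any number: energies are given in electronic energy at B3LYP-D3(BJ)/def2-SVP in the gas phase, unless something else is named, and a barrier is counted from the separated molecules. Shifts come ahead of barriers. I start with the level that carries the same functional name. Going from B3LYP-D3(BJ)/def2-SVP to B3LYP/6-31G(d)//B3LYP-D3(BJ)/def2-SVP, in electronic energy in the gas phase, raises the barrier, counted from the separated molecules, by 8.1 kcal/mol (this shift includes the effect of dropping the dispersion correction). Then I take the level with another functional name. Going from B3LYP-D3(BJ)/def2-SVP to PBE0-D3(BJ)/def2-TZVP//B3LYP-D3(BJ)/def2-SVP, in electronic energy in the gas phase, raises the barrier, counted from the separated molecules, by 1.8 kcal/mol.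

I hold on to those two shifts and turn to the barriers themselves, in the same order, with the geometry's own level at the head. On the geometries optimised at B3LYP-D3(BJ)/def2-SVP, the saddle point's and those of the minima on both sides, the barrier in electronic energy above the separated molecules in the gas phase comes to 4.1 kcal/mol at B3LYP-D3(BJ)/def2-SVP, 12.3 kcal/mol at B3LYP/6-31G(d) and 5.9 kcal/mol at PBE0-D3(BJ)/def2-TZVP.

Now the two ends of the drawing, the separated molecules on the left and the relaxed ring on the right. What lies between them? The calculation gives a reaction energy of -43.5 kcal/mol in electronic energy between the separate, relaxed molecules of the two sides at B3LYP-D3(BJ)/def2-SVP in the gas phase. Next comes a reaction energy of -36.3 kcal/mol in electronic energy between the separate, relaxed molecules of the two sides at B3LYP/6-31G(d)//B3LYP-D3(BJ)/def2-SVP in the gas phase. Then comes a reaction energy of -50.2 kcal/mol in electronic energy between the separate, relaxed molecules of the two sides at PBE0-D3(BJ)/def2-TZVP//B3LYP-D3(BJ)/def2-SVP in the gas phase.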